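Read as drawn, the reactant `C/[N:7]=[C:2](C)/[N:8]=[CH:4]/C` is a chain of four heavy atoms, N7, C2, N8 and C4, with two double bonds. N7 carries a methyl group and is doubly bonded to C2; C2 carries a methyl group of its own and is singly bonded to N8; N8 is doubly bonded to C4, which bears a methyl group and the hydrogen H4. In the product `C[NH:7][C:2](C)=[N+:8]=[C-:4]C` the hydrogen sits on N7. N7-H4 forms and C4-H4 breaks. The product is drawn with a formal positive charge on N8 and a formal negative charge on C4; N7-C2 has dropped to a single bond, and N8 now has a double bond to each of its carbon neighbours. The atoms H4, C4, N8, C2 and N7 make up the ring of five atoms through which the hydrogen passes.

What would one expect from these structures alone? The forecaster reasoned that the charge-separated product, with only a methyl group beside its carbanionic centre, should lie well above the neutral reactant. It therefore expected a transition state that would look like the product, with the hydrogen mostly gone from carbon and largely held by nitrogen. On the sequence, the forecaster argued that the bond from carbon to hydrogen would have to loosen before the nitrogen could capture the hydrogen, so that the new bond should trail. The forecaster saw no intermediate and no second event, and expected a single passage through one saddle point. For the barrier, the forecaster thought that the cost of the cyclic bridged arrangement would be raised by the unfavourable product, and guessed a high value.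

Two conventions are needed to follow the path: by bond order is meant the Wiberg bond order in the IAO basis, and barriers are counted from the minimum at the reactant end of the path; unless something else is named they are given in electronic energy, in the gas phase, at B3LYP-D3(BJ)/def2-SVP.

The place to look is the hydrogen between its two partners, close to the top of the profile. The calculation gives that 26% into the stretch of the path in which the bonds change, the electronic energy at B3LYP-D3(BJ)/def2-SVP in the gas phase stands at 42.7 kcal/mol above the minimum at the reactant end of the path; N7-H4 is 1.18 Å long (bond order 0.56), C4-H4 is 1.64 Å long (0.35). Where does the saddle point itself lie? According to the calculation, the transition state lies at 28% of the stretch of the path in which the bonds change. On the position: the blind forecast that the transition state would be late holds: judged by how far the bond changes have come, the transition state is late.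

How do the two bonds to H4 share the transfer? For the new bond, N7-H4 is half changed at 22% of the stretch of the path in which the bonds change, and for the old one, C4-H4 is half changed at 22% of that stretch. On the sequence: the blind forecast that C4-H4 would change before N7-H4 along the path does not hold: along the path C4-H4 and N7-H4 change together.

Beyond the saddle point the question is where the hydrogen stands with respect to N7 and C4, and what the energy does meanwhile. The calculation gives that 51% into the stretch of the path in which the bonds change, the electronic energy at B3LYP-D3(BJ)/def2-SVP in the gas phase stands at 41.8 kcal/mol above the minimum at the reactant end of the path; N7-H4 is 1.06 Å long (bond order 0.74), C4-H4 is 1.97 Å long (0.15). As to the course as a whole, the blind forecast that the path would run in one stage holds: along the path the bonds change in one stage.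

There remains the height of the profile. The calculation gives a barrier of 42.8 kcal/mol in electronic energy above the minimum at the reactant end of the path at B3LYP-D3(BJ)/def2-SVP in the gas phase. A single-point evaluation on the same geometries gives a barrier of 43.8 kcal/mol in electronic energy above the minimum at the reactant end of the path at ωB97M-V/def2-TZVP//B3LYP-D3(BJ)/def2-SVP in the gas phase. On the height: the blind forecast of 52.0 kcal/mol for the barrier in electronic energy above the minimum at the reactant end of the path at B3LYP-D3(BJ)/def2-SVP in the gas phase came out 9.2 kcal/mol too high.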